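How far along its path does the saddle point of this rearrangement lie, and does it stand where the rest of its class stands?

Let us begin with what the drawing itself tells you: `CC(C)O[C:2]([O:4][CH2:6][C:9]#[CH:7])=[CH2:8]>>CC(C)O[C:2](=[O:4])[CH2:8][CH:7]=[C:9]=[CH2:6]`.

As drawn, from left to right, this step is a propargyl Claisen-type [3,3]-sigmatropic rearrangement to an allene.

Take the left-hand side. It is a ketene acetal: C2 carries two oxygen atoms, and a double bond joins it to C8. One of those oxygens belongs to an isopropoxy group, which stays on C2 through the whole step. The other is O4, which links C2 to C6. C8 is a bare methylene end, with two hydrogens and no other group. C6 is a methylene too, standing between O4 and C9. C9 carries no hydrogen: it is the inner carbon of the alkyne, bonded to C6 on one side and by a triple bond to C7 on the other. C7 is the terminal carbon of the alkyne, with one hydrogen. The propargyl group therefore hangs on O4 through C6, and C8 and C7 are each the terminal carbon of a multiple bond.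

The right-hand side is an isopropyl ester. C2 carries O4 as its carbonyl oxygen, keeps the isopropoxy group, and is bonded to C8, which is now a methylene between the ester group and C7. C7 keeps its one hydrogen and is the end of the allene next to that methylene. C9 is the middle carbon of the allene, and C6 is its methylene end.

Now the bonds. One bond forms: C8-C7, a new carbon-carbon bond joining the two terminal carbons. One bond breaks: O4-C6 is lost, and the propargyl unit parts from oxygen. The others change their order. C2-O4 rises to a double bond, and C8-C2 drops to a single bond. C6-C9 rises to a double bond, and C9-C7, a triple bond on the left, is a double bond on the right. The atoms that carry these changes are C8, C2, O4, C6, C9 and C7. At the saddle point these reacting atoms form a ring of six atoms, closed by the forming C8-C7 and the breaking O4-C6.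

Counted from the minimum at the reactant end of the path, the energies are electronic, at B3LYP-D3(BJ)/def2-SVP in the gas phase; how far a bond has come is measured by the share made of its change in Wiberg bond order from end to end of the path.

18.6 kcal/mol is the barrier, -44.3 kcal/mol the reaction energy.

At the saddle point C8-C7 measures 2.24 Å (bond order 0.31) and O4-C6 measures 1.66 Å (bond order 0.64).

At the saddle point the two forming and breaking bonds have come 31% of their way on the mean; its class, 190 steps computed alike, has a median of 38%, with eight of ten from 35% to 41%: this step lies under the lower end of that span.

These steps split at their median reaction energy, -24.2 kcal/mol: the more downhill half has its saddle points at a median of 37%, the other half at 40%: in this class the bonds have come less far at the saddle points of the more downhill steps; this step is of the more downhill half.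

Three classes computed alike, in the order of their median reaction energies, each with that median and with the median of how far the bonds have come at its saddle points: a 1,3-dipolar cycloaddition of a nitrile imine to a carbonyl group, 54 steps: -42.9 kcal/mol, 26%; this step's class, 190 steps: -24.2 kcal/mol, 38%; a 1,3-silyl shift of an allylsilane, 146 steps: +4.1 kcal/mol, 51%.

In this step's class the bonds have come within 3 points of the class's median in eight of ten or more of the steps: so much to allow for on a next step of the class; less far the more downhill that next step is.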